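Study note, for when I come back to this step: `Fc1ccc([C:3]#[N+:9][O-:6])cc1.CC[C:4]#[CH:5]>>CC[c:4]1[o:6][n:9][c:3](-c2ccc(F)cc2)[cH:5]1`.

C3 carries a benzene ring with fluorine para to C3, and C3 is also bonded to N9. N9 carries O6, with the formal plus charge on N9 and the formal minus charge on O6. In the other molecule C4 and C5 share a triple bond; C4 carries the ethyl group and C5 carries one hydrogen. The step drawn here, read from left to right, is a 1,3-dipolar cycloaddition of a nitrile oxide to an alkyne. Two bonds form: C3-C5 and O6-C4. On the right of the arrow, O6, N9, C3, C5 and C4 make a ring of five atoms. The ethyl group sits on C4, right next to O6, and the fluorinated benzene ring sits on C3, right next to N9. C5 keeps its hydrogen and stands between those two substituted carbons.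

At the saddle point the reacting atoms form a ring of five atoms. That saddle point and the minima on both sides were optimised at B3LYP-D3(BJ)/def2-SVP; every other level here is a single point on those structures. How high is the climb to it? And what happens to that number when the basis set alone is swapped, when the functional alone is swapped, and when both are swapped?

Energies are given in electronic energy at B3LYP-D3(BJ)/def2-SVP in the gas phase and a barrier is counted from the separated molecules, unless something else is named. Keeping the functional and swapping the basis set: from B3LYP-D3(BJ)/def2-SVP to B3LYP-D3(BJ)/def2-TZVP//B3LYP-D3(BJ)/def2-SVP the barrier, counted from the separated molecules, rises by 2.3 kcal/mol; both barriers are in electronic energy in the gas phase. Now keeping the basis set and swapping the functional: from B3LYP-D3(BJ)/def2-SVP to PBE0-D3(BJ)/def2-SVP//B3LYP-D3(BJ)/def2-SVP the barrier, counted from the separated molecules, moves by 0.3 kcal/mol: the two values count as about the same; both barriers are in electronic energy in the gas phase. With both swapped, from B3LYP-D3(BJ)/def2-SVP to PBE0-D3(BJ)/def2-TZVP//B3LYP-D3(BJ)/def2-SVP the barrier, counted from the separated molecules, rises by 2.0 kcal/mol; both barriers are in electronic energy in the gas phase.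

Now the barriers themselves, in the same order of levels. One set of structures, the saddle point and the minima on both sides as optimised at B3LYP-D3(BJ)/def2-SVP, gives a barrier in electronic energy above the separated molecules in the gas phase of 10.3 kcal/mol at B3LYP-D3(BJ)/def2-SVP, 12.6 kcal/mol at B3LYP-D3(BJ)/def2-TZVP, 10.6 kcal/mol at PBE0-D3(BJ)/def2-SVP and 12.3 kcal/mol at PBE0-D3(BJ)/def2-TZVP.

Then the two ends of the step, the pair of molecules on the left and the ring on the right. For these the calculation finds a reaction energy that comes to -82.6 kcal/mol in electronic energy between the separate, relaxed molecules of the two sides at B3LYP-D3(BJ)/def2-SVP in the gas phase. Swapping the basis set alone, the step has a reaction energy that comes to -76.5 kcal/mol in electronic energy between the separate, relaxed molecules of the two sides at B3LYP-D3(BJ)/def2-TZVP//B3LYP-D3(BJ)/def2-SVP in the gas phase. Swapping the functional alone, the step has a reaction energy that comes to -90.4 kcal/mol in electronic energy between the separate, relaxed molecules of the two sides at PBE0-D3(BJ)/def2-SVP//B3LYP-D3(BJ)/def2-SVP in the gas phase. With both swapped, the step has a reaction energy that comes to -86.2 kcal/mol in electronic energy between the separate, relaxed molecules of the two sides at PBE0-D3(BJ)/def2-TZVP//B3LYP-D3(BJ)/def2-SVP in the gas phase.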